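Which bonds have to be made and broken in `c1ccc(O[C@H:1]2[CH:4]=[N:9][CH2:3]2)cc1>>c1ccc(O/[CH:1]=[CH:4]/[N:9]=[CH2:3])cc1`? C1-C3 breaks. C1-C4 rises to a double bond, N9-C3 rises to a double bond, and C4-N9 drops to a single bond. No pair of atoms that stands apart in the reactant ends up bonded: each link of the product's chain is already present in the ring.

What does the reactant look like? It is a four-membered ring with one carbon-nitrogen double bond. Going round it, the atoms are C1, C4, N9 and C3. C1 carries a hydrogen and the phenoxy group and is a stereocentre. C4 carries a hydrogen and is doubly bonded to N9. C3 is a methylene group joined to N9 and to C1.

What does the product look like? It is an open chain, with C1 still holding the phenoxy oxygen. The chain runs from C1 through C4 and N9 to the methylene end at C3, and its two double bonds stand on either side of C4-N9. The oxygen and N9 are drawn trans across C1-C4. The stereocentre at C1 is gone.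

How do the electrons have to be moved in the drawing? Two curved arrows do it: the pair of C1-C3 moves into C1-C4, and the pi pair of C4-N9 moves into N9-C3. Four electrons take part. The phenoxy group keeps all its bonds, no hydrogen changes place, and reactant and product are isomers.

How high is the saddle point between these two structures? Each number in a solvent rests on single points at the gas-phase geometries, in electronic energy at B3LYP-D3(BJ)/def2-SVP, and is set against the gas phase; the barrier is counted from the minimum at the reactant end of the path; up to 0.5 kcal/mol counts as about the same. The calculation finds, for this ring opening, a barrier of 26.9 kcal/mol in the gas phase.

The conductor-like model raises the barrier by 0.5 kcal/mol in acetonitrile and raises it by 0.2 kcal/mol in toluene: both count as about the same as in the gas phase. SMD raises the barrier by 1.5 kcal/mol in acetonitrile and raises it by 0.9 kcal/mol in toluene. The two continuum models part most for acetonitrile: SMD gives a barrier 1.0 kcal/mol higher than the conductor-like model.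

By charge is meant the IAO charge. The labelled atoms are C1, the ring carbon bearing the phenoxy group, C4, the carbon doubly bonded to N9, the nitrogen N9, and C3, the methylene carbon; at them C1-C3 breaks, C1-C4 rises to a double bond, N9-C3 rises to a double bond and C4-N9 drops to a single bond. The labelled atoms bear about as much charge, whatever its sign, at the transition state as at the reactant end of the path. Take 100 steps computed alike whose labelled atoms bear about as much charge, signs aside, at the transition state: acetonitrile in the conductor-like model lowers the barrier in 48 of them, leaves it about the same in 35 and raises it in 17; this step is among the 35 with about the same barrier; in SMD acetonitrile raises this step's barrier.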